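The first reactant, `CC(=O)[N-:7][N+:5](C)=[CH2:2]`, carries its reacting atoms in a row of three: the methylene carbon C2, the positively charged nitrogen N5 and the negatively charged nitrogen N7. N5 bears a methyl group, N7 bears an acetyl group, and C2 has only hydrogen atoms beside its double bond to N5. The second reactant, `N#C[CH:6]=[CH2:8]`, is an alkene whose carbon C6 carries the cyano group, while C8 is an unsubstituted methylene end. In the product, `CC(=O)[N:7]1[N:5](C)[CH2:2][C@@H:6](C#N)[CH2:8]1`, these five atoms make up a saturated five-membered ring, and neither nitrogen carries a formal charge. The drawn structures fix the changes. C2-C6 forms, joining the methylene carbon of the first reactant to the carbon that bears the cyano group. N7-C8 forms, joining the acylated nitrogen to the free methylene end of the alkene. C2-N5 drops to a single bond, and C6-C8 drops to a single bond as well. The transition state located in the calculation has the endo shape.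

Several things are left open by the drawings. How many stages does the path have? Where on it does the transition state lie? How high is the barrier? Where does each of the two new bonds reach the midpoint of its change?

Two conventions are needed for the answers. For the energies, unless something else is named, an energy here is an electronic energy at B3LYP-D3(BJ)/def2-SVP in the gas phase, and a barrier is counted from the complex of the two partners. For the bonds, by bond order is meant the Wiberg bond order in the IAO basis, by charge the IAO charge.

On the count of stages, the path has a single stage. The path is now followed from the reactant end, and the things to look at there are the two gaps between the partners, one at the carbon end and one at the nitrogen end of the three-atom row. According to the calculation, at 3% of the stretch of the path in which the bonds change the electronic energy at B3LYP-D3(BJ)/def2-SVP in the gas phase is 1.3 kcal/mol above the complex of the two partners, with C2-C6 at 2.84 Å (bond order 0.06), N7-C8 at 2.48 Å (0.12).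

The next thing to look for is the top of the profile. In the computed path, the transition state comes at 43% of the stretch of the path in which the bonds change, and judged by how far the bond changes have come, the transition state is early. The climb to this point comes out as a 4.8 kcal/mol barrier in electronic energy above the complex of the two partners at B3LYP-D3(BJ)/def2-SVP in the gas phase. A single-point energy on the same geometries yields a 7.8 kcal/mol barrier in electronic energy above the complex of the two partners at ωB97M-V/def2-TZVP//B3LYP-D3(BJ)/def2-SVP in the gas phase.

Beyond the top, the question is where each new bond passes the midpoint of its change. For the carbon-carbon bond, C2-C6 is half changed at 61% of the stretch of the path in which the bonds change. For the nitrogen-carbon bond, N7-C8 is half changed at 54% of that stretch.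

What remains is the product end, where the ring atoms stand close to their final places and the same two distances can be read again. There, at 99% of the stretch of the path in which the bonds change the electronic energy at B3LYP-D3(BJ)/def2-SVP in the gas phase is 30.1 kcal/mol below the complex of the two partners, with C2-C6 at 1.67 Å (bond order 0.89), N7-C8 at 1.54 Å (0.93).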